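The terminal alkyne `CCCC(C)(C)[C:3]#[CH:4]` carries one hydrogen on C4, while C3 is joined directly to a carbon bearing two methyl groups and a propyl chain; that branched carbon has no hydrogen of its own. Its partner, boron trichloride, `Cl[B:7](Cl)[Cl:8]`, has three chlorines on B7, with Cl8 among them. The reaction as drawn is `CCCC(C)(C)[C:3]#[CH:4].Cl[B:7](Cl)[Cl:8]>>CCCC(C)(C)/[C:3](=[CH:4]/[Cl:8])[B:7](Cl)Cl`. As drawn, from left to right, this step is a haloboration of an alkyne, boron and the halogen adding to one side over four centres. The C3-B7 bond forms at the alkyne carbon next to the branched centre, and the C4-Cl8 bond forms at the terminal carbon. The B7-Cl8 bond breaks, and Cl8 passes from boron to C4. The C3-C4 bond is triple in the alkyne and double in the product. In the product, C3 bears the branched alkyl group and B7, and C4 bears hydrogen and Cl8. B7 is bonded to C3 and two chlorines. Across the C3-C4 double bond as drawn, B7 and Cl8 stand cis to each other, and the branched alkyl group stands trans to Cl8. The structures are the gas-phase ones throughout, and a solvent model is laid on them in single-point calculations; barriers are heights above the separated molecules; the level is B3LYP-D3(BJ)/def2-SVP throughout, and the kind of energy is electronic. This step has a barrier of 12.9 kcal/mol in the gas phase and one of 9.4 kcal/mol in a conductor-like polarizable continuum model of acetonitrile: a change of -3.5 kcal/mol. Across the 56 steps counted in this class, a median shift of -3.3 kcal/mol is found, and a span of -5.6 kcal/mol to -1.0 kcal/mol for eight of ten; this step belongs to those counted and lies within that span. With a further step of the class in view, take 3.3 kcal/mol off its barrier in the gas phase to estimate the one in the conductor-like model of acetonitrile; the margin that goes with the estimate is 2.3 kcal/mol (so far does the span reach from its median); the margin is on the shift alone, not on how true the continuum model is; at 2.3 kcal/mol the margin is over half of the median's 3.3 kcal/mol: the rule says which way the barrier shifts rather than how far. With this step's own numbers the rule reads 12.9 kcal/mol less 3.3 kcal/mol, or 9.6 kcal/mol; the barrier computed in the conductor-like model of acetonitrile is 9.4 kcal/mol; the two lie 0.2 kcal/mol apart, inside the margin; without the 3.3 kcal/mol of the rule the gap is 3.5 kcal/mol.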